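The bonds to be broken and remade in this case are named by the atom labels of the reaction `COC[C:10]1=[CH:5][C@H:7]2[CH2:2][CH2:1][C@@H:3]1[C:8](C#N)=[C:9]2C#N>>COC[c:10]1[cH:5][cH:7][c:9](C#N)[c:8](C#N)[cH:3]1.[CH2:2]=[CH2:1]`.

The step drawn here, read from left to right, is a retro-Diels-Alder loss of an alkene from a bicyclooctadiene to an arene.

Two bonds break, C7-C2 and C3-C1. Each runs from a bridgehead carbon of the reactant into its saturated bridge, whose two methylene carbons are C2 and C1. The reactant has three bridges between C7 and C3: C5 and C10 form one, C9 and C8 a second, and C2 and C1 the third. No new bond appears between atoms that were apart in the reactant; every other change lies in a bond already drawn.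

C1-C2 rises to a double bond, and these two carbons leave as ethene, which carries no substituent. The other six carbons, C7, C5, C10, C3, C8 and C9, make up a six-membered ring in the reactant and remain as the ring of the arene. In that ring C7-C5, C7-C9, C10-C3 and C3-C8, all drawn single in the reactant, gain double-bond character. C5-C10 and C8-C9, drawn double in the reactant, end as ring bonds of the arene.

The drawing fixes which bonds change. It leaves open how far those changes have gone at the saddle point, and that question belongs to the path traced from the saddle point down to both ends.

Now the groups at these atoms, as drawn. The bridgeheads C7 and C3 bear one hydrogen each, and C2 and C1 bear two each. C9, bonded to C7, and C8, bonded to C3, each carry a cyano group, so the two cyano groups stand on neighbouring carbons. C10, bonded to C3, carries a methoxymethyl group, and C5, bonded to C7, carries one hydrogen. C3 therefore has two substituted ring neighbours, and C7 has one. In the arene `COC[c:10]1[cH:5][cH:7][c:9](C#N)[c:8](C#N)[cH:3]1` the same groups stay on the same carbons, with hydrogen on C3, C5 and C7.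

How far a bond has come means the share that it has made of its change in Wiberg bond order between the path's two ends; energies are electronic, at B3LYP-D3(BJ)/def2-SVP, in the gas phase, counted from the minimum at the reactant end of the path.

31.4 kcal/mol up to the saddle point, +0.8 kcal/mol from end to end of the path.

The saddle point in numbers: C7-C2 2.13 Å (bond order 0.45) and C3-C1 2.11 Å (bond order 0.46).

There the two breaking bonds have come 53% of their way on the mean; in its class, 43 steps computed alike, the median is 50% and eight of ten lie between 49% and 50%: this step lies over the upper end of that span.

These steps split at their median reaction energy, -10.3 kcal/mol: the more downhill half has its saddle points at a median of 49%, the other half at 50%: within a point of each other: in this class the two halves do not part; this step is of the less downhill half.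

Beside two other classes computed alike, from the most downhill on, each with its median reaction energy and the median of how far the bonds have come at its saddle points: a retro-Diels-Alder loss of dinitrogen from the bicyclic adduct of an azine and an alkene, 196 steps: -35.2 kcal/mol, 39%; this step's class, 43 steps: -10.3 kcal/mol, 50%; a [1,5]-sigmatropic hydrogen shift, 508 steps: -3.4 kcal/mol, 49%.

In this step's class the bonds have come within one point of the class's median in eight of ten or more of the steps: so much to allow for on a next step of the class.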